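`Oc1ccc(/[CH:6]=[CH:2]\[CH2:1][O:4][CH:7]=[CH2:3])cc1`

Six atoms carry everything that changes here: C1, C2, C6, C3, C7 and O4, which form a chair-shaped ring of six at the transition state. The reactant is `Oc1ccc(/[CH:6]=[CH:2]\[CH2:1][O:4][CH:7]=[CH2:3])cc1`. In it O4 links the methylene C1 to the vinyl carbon C7, and the hydroxyphenyl group stands on C6. On the way to `Oc1ccc([C@@H:6]([CH2:3][CH:7]=[O:4])[CH:2]=[CH2:1])cc1` C3-C6 forms and O4-C1 breaks. In the same step C7-O4 rises to a double bond, C1-C2 rises to a double bond, C3-C7 drops to a single bond and C2-C6 drops to a single bond. The product holds an aldehyde group and a terminal vinyl group.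

How high is the saddle point between the two? Before any figure can mean something, four things have to be known, and for what comes below the level is ωB97M-V/def2-TZVP//B3LYP-D3(BJ)/def2-SVP in the gas phase and the energies are given in electronic energy, unless something else is named; a barrier is counted from the reactant at its lowest located minimum. On those terms the calculation finds a 36.1 kcal/mol barrier in electronic energy above the reactant at its lowest located minimum at ωB97M-V/def2-TZVP//B3LYP-D3(BJ)/def2-SVP in the gas phase.

Is that the only honest figure for this saddle point? What does the kind of energy do to it? Zero-point energy is the vibrational energy that a molecule keeps even in its lowest vibrational state. With it included, the same saddle point shows a 34.2 kcal/mol barrier in electronic energy with zero-point energy above the reactant at its lowest located minimum at ωB97M-V/def2-TZVP//B3LYP-D3(BJ)/def2-SVP in the gas phase. What does the thermal part add? The computed answer is a 33.9 kcal/mol barrier in enthalpy above the reactant at its lowest located minimum at ωB97M-V/def2-TZVP//B3LYP-D3(BJ)/def2-SVP in the gas phase. And the free energy? There the step has a 34.9 kcal/mol barrier in free energy (harmonic, 1 atm) above the reactant at its lowest located minimum at ωB97M-V/def2-TZVP//B3LYP-D3(BJ)/def2-SVP in the gas phase. Does the standard state matter for a step with one molecule on each side? The result is a 34.9 kcal/mol barrier in free energy (harmonic, 1 M) above the reactant at its lowest located minimum at ωB97M-V/def2-TZVP//B3LYP-D3(BJ)/def2-SVP in the gas phase. For the size of the step from bare energy to harmonic free energy, going from electronic energy to free energy (harmonic, 1 atm) at B3LYP-D3(BJ)/def2-SVP in the gas phase lowers the barrier, counted from the reactant at its lowest located minimum, by 1.2 kcal/mol.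

What do other levels make of the same geometries? Side by side, the barrier in electronic energy above the reactant at its lowest located minimum in the gas phase, always with the saddle point and the minima on both sides as optimised at B3LYP-D3(BJ)/def2-SVP, comes to 30.4 kcal/mol at B3LYP-D3(BJ)/def2-SVP, 32.6 kcal/mol at B3LYP/6-31G(d), 33.7 kcal/mol at PBE0-D3(BJ)/def2-SVP, 32.1 kcal/mol at PBE0-D3(BJ)/def2-TZVP and 36.1 kcal/mol at ωB97M-V/def2-TZVP. Against the level of the geometry itself, in electronic energy in the gas phase, the change from B3LYP-D3(BJ)/def2-SVP to PBE0-D3(BJ)/def2-SVP//B3LYP-D3(BJ)/def2-SVP raises the barrier, counted from the reactant at its lowest located minimum, by 3.3 kcal/mol. With the other basis set, in electronic energy in the gas phase, the change from B3LYP-D3(BJ)/def2-SVP to PBE0-D3(BJ)/def2-TZVP//B3LYP-D3(BJ)/def2-SVP raises the barrier, counted from the reactant at its lowest located minimum, by 1.7 kcal/mol. For the remaining functional, in electronic energy in the gas phase, the change from B3LYP-D3(BJ)/def2-SVP to B3LYP/6-31G(d)//B3LYP-D3(BJ)/def2-SVP raises the barrier, counted from the reactant at its lowest located minimum, by 2.2 kcal/mol.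

One question on the kind of energy is still open: what becomes of the free energy when the low modes are treated apart? Handled that way, the rearrangement has a 34.7 kcal/mol barrier in free energy (low modes after Grimme, 1 atm) above the reactant at its lowest located minimum at ωB97M-V/def2-TZVP//B3LYP-D3(BJ)/def2-SVP in the gas phase.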